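`C[c:11]1[n:3][cH:10][cH:7][n:4][n:2]1.C[C:6](C)=[CH2:1]>>C[C@:11]12[N:3]=[CH:10][C@H:7]([N:4]=[N:2]1)[CH2:1][C:6]2(C)C`

`C[c:11]1[n:3][cH:10][cH:7][n:4][n:2]1.CC(C)[C:6](C)=[CH2:1]>>CC(C)[C@:6]1(C)[C@@:11]2(C)[N:3]=[CH:10][C@H:7]([N:4]=[N:2]2)[CH2:1]1`

One class holds both reactions shown: taken from left to right as drawn, either one is a Diels-Alder reaction of an azine with an alkene or allene.

The methyl member and the isopropyl member share their ring partner on the left-hand side, `C[c:11]1[n:3][cH:10][cH:7][n:4][n:2]1`: a ring of six atoms running C11, N3, C10, C7, N4, N2, with a methyl group on C11. Beside it stands an alkene whose methylene end, C1, is double-bonded to C6: `[CH2:1]=[C:6](C)C` in the methyl member, `[CH2:1]=[C:6](C)C(C)C` in the isopropyl member. The right-hand side holds a single bicyclic molecule, `C[C:6]1(C)[CH2:1][C@@H:7]2[CH:10]=[N:3][C@@:11]1(C)[N:2]=[N:4]2` in the methyl member and `CC(C)[C@@:6]1(C)[CH2:1][C@@H:7]2[CH:10]=[N:3][C@@:11]1(C)[N:2]=[N:4]2` in the isopropyl member. In both reactions two bonds form, C11-C6 and C7-C1, so C11 and C7 are bridgehead atoms on the right-hand side, joined by three bridges: N2-N4, N3-C10 and C6-C1. No pair of bonded atoms comes apart. C6-C1, C11-N2, C11-N3, N4-C7 and C10-C7 each drop to a single bond, and N2-N4 and N3-C10 each rise to a double bond. The one group changed stands on C6: the methyl member carries two methyl groups there, and in the isopropyl member one of these is an isopropyl group. That group sits on an alkene carbon on the left-hand side and on a ring carbon bonded to C11 and C1 on the right-hand side, directly on an atom whose bonds change.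

At neither level is a structure relaxed again: reactants and products stand as optimised at B3LYP-D3(BJ)/def2-SVP; lower means more negative or less positive, and a lower member is named only where the two differ by more than 1.0 kcal/mol; the four reaction energies are electronic energies, computed for the gas phase; one definition serves both members: right-hand side less left-hand side, taken between the separate, relaxed molecules of the two sides.

The methyl member has a reaction energy of -11.2 kcal/mol at B3LYP-D3(BJ)/def2-SVP, the isopropyl member one of -8.7 kcal/mol: the methyl member is lower in reaction energy by 2.5 kcal/mol.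

At B3LYP-D3(BJ)/def2-TZVP the reaction energy of the methyl member is -5.3 kcal/mol and that of the isopropyl member -2.1 kcal/mol: a difference of 3.2 kcal/mol, and the methyl member lies lower.

Run the isopropyl member's reaction forwards and the methyl member's backwards, on paper: the energy of that exchange is the isopropyl member's reaction energy less the methyl member's.

The methyl member's reaction energy shifts by +5.9 kcal/mol between B3LYP-D3(BJ)/def2-SVP and B3LYP-D3(BJ)/def2-TZVP; the isopropyl member's shifts by +6.6 kcal/mol; the difference reads +2.5 kcal/mol at B3LYP-D3(BJ)/def2-SVP and +3.2 kcal/mol at B3LYP-D3(BJ)/def2-TZVP and so changes by 0.7 kcal/mol.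

For this class the count runs over 319 pairs, which draw on 277 reactions: the median shift of a reaction energy is 5.9 kcal/mol in size, the median change of a difference 0.6 kcal/mol; eight in ten differences change by 1.2 kcal/mol or less; a lower member can be named at B3LYP-D3(BJ)/def2-SVP in 233 pairs: at B3LYP-D3(BJ)/def2-TZVP the same member is lower in 206, the other in none, and the call is too close in 27; the pairs counted for the class include this pair.

Given a further pair from this class, carry the difference at B3LYP-D3(BJ)/def2-SVP over unchanged; eight times out of ten the difference at B3LYP-D3(BJ)/def2-TZVP lies within 1.2 kcal/mol of that; the ranking is kept in 206 of 233 ranked pairs; for a single reaction energy the median shift is 5.9 kcal/mol: at least twice a difference's 0.6 kcal/mol; whether either level is right in itself, these counts do not say.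

This pair's own difference changes by 0.7 kcal/mol between the two settings, within the rule's 1.2 kcal/mol; and the methyl member keeps the lower reaction energy from B3LYP-D3(BJ)/def2-SVP to B3LYP-D3(BJ)/def2-TZVP.

How often such an estimate holds was counted on some computed cases of the class; for further cases it may hold less often.

B3LYP-D3(BJ)/def2-TZVP puts the reaction energies too high: on the same geometries ωB97M-V/def2-TZVP gives -15.6 kcal/mol for the methyl member and -13.0 kcal/mol for the isopropyl member.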